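How close can a person get to this step's barrier and its hydrogen distances from the drawn structures alone?

Let us start with what the forecaster could see: the structures, the bonds that change, the level and the medium. It could see no number of the calculation, so it had no energy, no length and no bond order to work with. The step is drawn as `Fc1cccc([CH2:1][OH:8])c1.COC[CH:4]=[O:9]>>Fc1cccc([CH:1]=[O:8])c1.COC[CH2:4][OH:9]`. The step drawn here, read from left to right, is an uncatalysed transfer of two hydrogens from an alcohol to a carbonyl group. Here partner A is `[OH:8][CH2:1]c1cccc(F)c1`, which bears C1, H1, H8 and O8, and partner B is `COC[CH:4]=[O:9]`, which bears C4 and O9.

Read the drawing atom by atom. In partner A, C1 stands on a benzene ring with a fluorine in the meta position, C1 bears H1 and O8, and O8 bears H8. In partner B, C4 is doubly bonded to O9 and carries a methoxymethyl group. H1 moves from C1 to C4, and H8 moves from O8 to O9. Two bonds form, H1-C4 and H8-O9, and two break, H1-C1 and O8-H8. C1-O8 rises to a double bond, and C4-O9 drops to a single bond.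

The forecaster reasoned that neither metal nor acid would be there to polarise the carbonyl, and that a gas-phase double transfer would have to carry its barrier unaided. It reasoned that the aryl ring on C1 would help a little by stabilising the developing carbonyl and by making H1 a better hydride donor. To the forecaster the meta fluorine would matter little. The forecaster reasoned that the methoxymethyl group next to C4 would pull electron density and make C4 somewhat more electrophilic, which would lower the barrier slightly. The forecaster concluded with one estimate for the barrier. It judged that the two sides would be roughly balanced in energy, with a small driving force from the aryl-conjugated aldehyde. It reasoned that a balanced and strongly coupled transfer should have its transition state close to the midpoint along both hydrogen coordinates. The forecaster concluded that the transition state would be central. It guessed one length for the stretched O8-H8 and another for the forming H8-O9.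

Now to the calculation. For the energies, the level is M06-2X/def2-TZVP//B3LYP-D3(BJ)/def2-SVP in the gas phase, the energies are given in electronic energy and a barrier is counted from the separated molecules, unless something else is named. The path runs in one stage, and the saddle point carries a single imaginary frequency of 1450i cm-1. Before the climb itself, look at the separated partners, where the gap from the HOMO of partner B to the LUMO of partner A at B3LYP-D3(BJ)/def2-SVP, 6.5 eV, is larger than the gap from the HOMO of partner A to the LUMO of partner B at B3LYP-D3(BJ)/def2-SVP, 5.9 eV.

The climb can be split into the cost of distorting each partner and the interaction between them. Here the electronic distortion energy of partner A at B3LYP-D3(BJ)/def2-SVP in the gas phase, 42.5 kcal/mol, is larger than that of partner B, 14.2 kcal/mol. The 42.5 kcal/mol of electronic energy to distort partner A, the 14.2 kcal/mol of electronic energy to distort partner B and the electronic interaction energy of -41.6 kcal/mol between them add up to the barrier of 15.1 kcal/mol in electronic energy above the separated molecules at B3LYP-D3(BJ)/def2-SVP in the gas phase. The reference figure for this step is a barrier of 23.2 kcal/mol above the separated molecules, in electronic energy at M06-2X/def2-TZVP//B3LYP-D3(BJ)/def2-SVP in the gas phase. The blind forecast of 32.0 kcal/mol for the barrier in electronic energy above the separated molecules at M06-2X/def2-TZVP//B3LYP-D3(BJ)/def2-SVP in the gas phase was 8.8 kcal/mol too high. Between the two sides of the step stands a reaction energy that comes to -6.8 kcal/mol between the separate, relaxed molecules of the two sides, in electronic energy at M06-2X/def2-TZVP//B3LYP-D3(BJ)/def2-SVP in the gas phase.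

Next comes the geometry, beginning with the hydrogen on oxygen. The path opens with O8-H8 measuring 0.97 Å at the reactant end of the path, and the saddle point has O8-H8 measuring 1.16 Å at the transition state. The forecast of 1.18 Å for O8-H8 was 0.02 Å too long, which counts as a hit. On the side of O9, the path closes with H8-O9 measuring 0.97 Å at the product end of the path, and the saddle point has H8-O9 measuring 1.23 Å at the transition state. The forecast of 1.22 Å for H8-O9 was 0.01 Å too short, which counts as a hit. H1 sits between its two carbons with H1-C1 measuring 1.35 Å and H1-C4 measuring 1.33 Å. In the imaginary mode, of the stretching of the four forming and breaking bonds in the imaginary mode, H8-O9 makes up 32%.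

How far has each bond come? For this question, the charges are IAO charges and the bond orders are of Wiberg's kind, in the IAO basis, at B3LYP-D3(BJ)/def2-SVP. The two bonds to H1 show H1-C1 with a bond order of 0.45 at the transition state and H1-C4 with a bond order of 0.46. The two bonds to H8 show O8-H8 with a bond order of 0.47 and H8-O9 with a bond order of 0.40. The carbon-oxygen bonds show C1-O8 with a bond order of 1.28 and C4-O9 with a bond order of 1.33. Along the carbon route of H1, H1-C1 has covered 52% of the way to its product bond order, and H1-C4 has covered 49% of the way to its product bond order. Along the oxygen route of H8, O8-H8 has covered 46% of the way to its product bond order, and H8-O9 has covered 47% of the way to its product bond order. On average the four forming and breaking bonds stand at 48% of their change in bond order. The blind forecast that the transition state would be central holds: the transition state is central.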